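`CN1CC[C:5](=[O:7])[C@@H](C(c2ccccc2)c2ccccc2)C1.[FeH2:4]<-1<-2(<-[C-]#[O+])<-[P:8](C)(CC[NH:6]1CC[P:9]2(C)C)C`

I start with what stays put. The six-membered ring keeps its nitrogen, the methyl on that nitrogen and the diphenylmethyl group on the carbon bonded to C5. Fe4 keeps H4a on both sides, and P8 and P9 stay on Fe4. Here is the step: `CN1CC[C:5](=[O:7])[C@@H](C(c2ccccc2)c2ccccc2)C1.[FeH2:4]<-1<-2(<-[C-]#[O+])<-[P:8](C)(CC[NH:6]1CC[P:9]2(C)C)C>>CN1CC[C@@H:5]([O-:7])[C@@H](C(c2ccccc2)c2ccccc2)C1.[FeH+:4]<-1<-2(<-[NH:6](CC[P:8]1(C)C)CC[P:9]2(C)C)<-[C-]#[O+]`. The step is the shift of a hydride from a pincer complex of iron to a carbonyl group, as far as the ion pair. By the drawing, C5-H4b forms while Fe4-H4b breaks. Behind both energies and geometries stands the neural network potential OrbMol v2. The ligands of Fe4 at the start include carbon monoxide and an amine pincer with two dimethylphosphino arms. Each arm reaches N6 through two carbons, and N6 carries H6. I also note H4b and H4a together on Fe4 before the step. C5 sits in the ring and carries O7. At the start the two molecules lie together as one complex. The complex was taken as a singlet throughout.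

The forecaster was given the structures, the type of step, the method and a remark on the start, and no number. The forecaster read the iron as rich in electrons, with two hydrides, two donating phosphino arms and a neutral amine against a single withdrawing carbon monoxide, and it took H4b, held opposite H4a, to be loose and strongly hydridic. Against that delivery it set a plain dialkyl ketone of modest electrophilicity and the bulky diphenylmethyl group beside C5, though the small methyl groups on phosphorus left the metal open. It counted on H6 to hold O7 by a hydrogen bond, polarising the carbonyl and easing the growing alkoxide, and it settled on a modest barrier. The forecaster judged the pair of ions costly in the gas phase, yet it reasoned that the attraction between them, the hydrogen bond and the new carbon-hydrogen bond left the step a little uphill. With that balance it placed the saddle point near the middle and a little late, as the charge had still to develop.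

Now I turn to the energies. OrbMol v2 imitates ωB97M-V/def2-TZVPD; a small network taught at that level on similar steps corrected the electronic energies. Electronic energies hold no zero-point energy, while a hydrogen moves in this step. Gas-phase electronic energy is meant, measured from the first minimum. This step carries a 9.0 kcal/mol barrier. One conformer and arrangement of the partners was followed, and a lower one is not ruled out. The guess for the barrier, 10.0 kcal/mol, turned out 1.0 kcal/mol too high. The second minimum sits 5.2 kcal/mol above the first. For the end minus the start the forecast stood at 3.0 kcal/mol, 2.2 kcal/mol too low.

Next I take the geometry, starting with the moving hydrogen. C5-H4b is 1.62 Å in the transition structure. On C5-H4b at the transition state the forecaster said 1.50 Å, which is 0.12 Å too short. Fe4-H4b is 1.64 Å at the saddle. The forecast of 1.72 Å for Fe4-H4b in the transition structure proved 0.08 Å too long. Then I check the carbonyl and the amine. O7-C5 is 1.24 Å at the transition state, and N6-H6 is 1.02 Å at the saddle point. O7···H6 is 2.40 Å in the transition state. I finish with the atoms around the metal. Fe4-N6 is 2.08 Å at the saddle, and at the saddle point Fe4-P8 comes to 2.17 Å. At the saddle point Fe4-P9 stands at 2.21 Å. Fe4-H4a is 1.54 Å in the transition structure.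

After the step, the drawing puts a positive charge on Fe4 and a negative charge on O7. At the end H6 is still on N6 and holds O7, and the two ions lie together as a pair. At the end H4b still bridges to Fe4, though no bond is drawn. No bond lengths are given for the start and the end, as too few were checked. Only this one step of the cycle was computed.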